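What happens in this step, and what margin do I keep on its barrier when I carry it to a further step of the same class?

Start with what sits on the reacting atoms in `COC(=O)[C:1]#[N+:8][S-:4].COC[C:2]#[N:6]>>COC[c:2]1[s:4][n:8][c:1](C(=O)OC)[n:6]1`. In `COC(=O)[C:1]#[N+:8][S-:4]` a chain of three atoms runs from C1 through N8 to S4. C1 carries the methyl ester group through its carbonyl carbon and is joined to N8 by a triple bond. N8 bears a positive formal charge, and S4, at the end of the chain, bears a negative one and has N8 as its only neighbour. In `COC[C:2]#[N:6]` C2 is the carbon of the cyano group, triple-bonded to N6, and its other neighbour is the methylene of a methoxymethyl group. N6 is the terminal atom and carries nothing else.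

As drawn, from left to right, this step is a 1,3-dipolar cycloaddition of a nitrile sulfide to a cyano group.

C1-N6 forms and S4-C2 forms, joining the ends of the chain to the two atoms of the cyano group. C1-N8 drops to a double bond and N6-C2 drops to a double bond in a drawing of the ring with localised bonds. New in `COC[c:2]1[n:6][c:1](C(=O)OC)[n:8][s:4]1` is a five-membered ring of C1, N8, S4, C2 and N6, free of formal charges, with the ester group on C1 and the methoxymethyl group on C2.

Both barriers count from the separated molecules, at B3LYP-D3(BJ)/def2-SVP, with geometries and harmonic frequencies of that level, as ideal gases at 298.15 K and 1 atm each; in this class two molecules meet at the saddle point. A Gibbs free energy of activation adds to the electronic barrier the changes in zero-point energy, thermal enthalpy and, times minus the temperature, entropy. For this step the calculation gives 2.9 kcal/mol in electronic energy and 16.0 kcal/mol in free energy: its correction is +13.1 kcal/mol. By itself the entropy term is +12.7 kcal/mol: two molecules that moved freely are one unit at the saddle point, and that motion is now vibration. With 38 of the class's steps counted the median correction is +12.7 kcal/mol; four in five range from +11.8 kcal/mol to +13.9 kcal/mol; the step told here lies inside that range. An estimate for a further step of the class: its electronic barrier and 12.7 kcal/mol on top, give or take 1.2 kcal/mol; at least four counted steps in five bear that out. This step's own sum, 15.6 kcal/mol, misses the computed 16.0 kcal/mol by 0.4 kcal/mol: inside the margin.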